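The ring of reacting atoms at the saddle point of the step `c1ccc([N+:4](=[CH2:3])[O-:5])cc1.FC(F)(F)[C:7]#[C:6]C(F)(F)F>>FC(F)(F)[C:7]1=[C:6](C(F)(F)F)[O:5][N:4](c2ccccc2)[CH2:3]1` holds five atoms: C3, N4, O5, C6 and C7. Three of them come from `[CH2:3]=[N+:4]([O-:5])c1ccccc1`: the methylene carbon C3, the nitrogen N4 and the oxygen O5. As drawn, N4 carries a phenyl group, a double bond to C3, a single bond to O5 and a formal positive charge, while O5 carries the formal negative charge. The other two, C6 and C7, are the carbons of the triple bond in `FC(F)(F)[C:7]#[C:6]C(F)(F)F`, and each bears one trifluoromethyl group. C3 and O5 are the two ends of a three-atom chain; C6 and C7 are the two ends of the triple bond. Two bonds form in the step: C3-C7 and O5-C6. Exchanging the labels C6 and C7 leaves the drawn alkyne unchanged, so the two ways of joining the partners give one and the same product. C3-N4 drops to a single bond, and C7-C6 drops to a double bond, which stands in the product between the two carbons bearing the trifluoromethyl groups. N4-O5 is drawn single on both sides of the arrow. In the product, written `FC(F)(F)[C:7]1=[C:6](C(F)(F)F)[O:5][N:4](c2ccccc2)[CH2:3]1`, O5 is bonded to N4 and C6, C6 to C7, C7 to C3, and C3 back to N4. N4 keeps its phenyl group and now has three single bonds. C3 remains a methylene carbon, with single bonds to N4 and C7. No atom of the product bears a formal charge as drawn. All atoms of both partners end up in the product, and the phenyl ring and the trifluoromethyl groups keep their bonds. How high is the barrier of this step?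

Energies are electronic, at B3LYP-D3(BJ)/def2-SVP; the barrier is counted from the complex of the two partners; each number in a solvent rests on single points at the gas-phase geometries and is set against the gas phase; 0.5 kcal/mol or less counts as about the same. The calculation gives the step a barrier of 4.4 kcal/mol in the gas phase. For acetonitrile, the conductor-like model raises the barrier by 0.2 kcal/mol; SMD lowers it by 0.3 kcal/mol: both count as about the same as in the gas phase. For toluene, the conductor-like model raises the barrier by 0.1 kcal/mol; SMD lowers it by 0.2 kcal/mol: both count as about the same as in the gas phase. Acetonitrile and toluene leave the barrier about where the other does, 0.1 kcal/mol apart, both in the conductor-like model. The charges are IAO charges. The labelled atoms are, as drawn, the methylene carbon C3, the nitrogen N4 and the oxygen O5 of `[CH2:3]=[N+:4]([O-:5])c1ccccc1` and the alkyne carbons C6 and C7; at them C3-C7 and O5-C6 form, C3-N4 drops to a single bond and C7-C6 drops to a double bond. Signs aside, the labelled atoms bear 0.15 e less charge at the transition state than at the reactant end of the path. Take 100 steps computed alike whose labelled atoms bear over 0.10 e less charge, signs aside, at the transition state: acetonitrile in the conductor-like model lowers the barrier in 31 of them, leaves it about the same in 35 and raises it in 34; this step is among the 35 with about the same barrier; in SMD acetonitrile leaves this step's barrier about the same.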